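`CC(C)(c1ccc(C#N)cc1)[CH:8]=[O+:6][BH3-:1]`

Next to the reacting carbon C8 stands a carbon bearing two methyl groups and a phenyl ring, and that ring carries a cyano group para to the point of attachment: `CC(C)(c1ccc(C#N)cc1)[CH:8]=[O+:6][BH3-:1]>>CC(C)(c1ccc(C#N)cc1)[CH2:8][O:6][BH2:1]`. As drawn, from left to right, this step is a hydride shift from boron to carbon in the Lewis adduct of a borane and a carbonyl compound. In the reactant `[BH3-:1][O+:6]=[CH:8]C(C)(C)c1ccc(C#N)cc1`, C8 carries one hydrogen and a double bond to oxygen O6. O6 is also bonded to boron B1 and bears a formal positive charge, while B1 bears a formal negative charge and three hydrogens, among them the reacting H1. The product `[BH2:1][O:6][CH2:8]C(C)(C)c1ccc(C#N)cc1` is drawn with no formal charges. Its C8 is a methylene carbon bonded to O6, and O6 is bonded to a boron with two hydrogens. The H1-C8 bond forms, the B1-H1 bond breaks, and C8-O6 drops to a single bond. As drawn, B1 is bonded to four atoms in the reactant and to three in the product, whereas C8 is bonded to three atoms in the reactant and to four in the product. Barriers are told in electronic energy, at B3LYP-D3(BJ)/def2-SVP; every structure stays as optimised in the gas phase; a solvent model changes the energy alone; as its zero a barrier has the reactant at its lowest located minimum. This step's barrier is 14.8 kcal/mol in the gas phase and 16.8 kcal/mol in a conductor-like polarizable continuum model of toluene: a change of +2.0 kcal/mol. With 257 steps of this class counted, a median shift of +1.5 kcal/mol is found, and a span of +1.1 kcal/mol to +1.9 kcal/mol for eight of ten; this step belongs to those counted and lies above that span. With a further step of the class in view, to get the barrier in the conductor-like model of toluene, add 1.5 kcal/mol to the one in the gas phase, the margin being 0.4 kcal/mol (so far does the span reach from its median); what the margin covers is the shift's spread among the counted steps, not a model's error. Worked through for this step, 14.8 kcal/mol plus 1.5 kcal/mol equals 16.3 kcal/mol, beside 16.8 kcal/mol computed in the conductor-like model of toluene; the gap, 0.5 kcal/mol, lies outside the margin; without the 1.5 kcal/mol of the rule the gap is 2.0 kcal/mol.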